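The groups on the reacting atoms can be read straight from the drawing of the step, `COC[N+:2]([B-:3](Cl)(Cl)[CH2:8][CH:6]=[CH2:4])=[CH2:5]>>COC[N:2]([B:3](Cl)Cl)[CH2:5][CH2:4][CH:6]=[CH2:8]`.

As drawn, from left to right, this step is a transfer of the allyl group from boron to the imine carbon within the adduct of an allylborane with an imine, over a ring of six, giving an aminoborane.

In the reactant, boron B3 carries two chlorine atoms, nitrogen N2 and the allyl chain, which is attached through its methylene carbon C8, and B3 is drawn with the formal minus charge. N2 carries the formal plus charge; besides B3 it holds a methoxymethyl group and a double bond to C5, a methylene end with two hydrogens and no other substituent. From C8 the allyl chain runs through C6, which bears one hydrogen, to C4, the methylene end of its double bond.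

The new carbon-carbon bond is C4-C5, and it joins these two methylene ends. C8-B3 breaks. N2-C5 drops to a single bond, C4-C6 drops to a single bond, and C6-C8 rises to a double bond.

The product has no formal charges, and its boron has three bonds. On N2 sits a chain of four carbons in the sequence C5, C4, C6, C8, with its double bond between C6 and C8.

No structure was relaxed in a solvent model: each such model acts on the gas-phase geometries as they are; the zero of every barrier is the reactant at its lowest located minimum; every barrier here is an electronic energy at B3LYP-D3(BJ)/def2-SVP.

For this step a barrier of 5.2 kcal/mol in the gas phase stands beside one of 6.0 kcal/mol in a conductor-like polarizable continuum model of toluene; that makes a shift of +0.8 kcal/mol.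

With 81 steps of this class counted, a median shift of +1.2 kcal/mol is found, and a span of +0.5 kcal/mol to +1.8 kcal/mol for eight of ten; this step, itself counted, lies within that span.

As for a further step of this class, its barrier in the gas phase plus 1.2 kcal/mol stands for the one in the conductor-like model of toluene, the margin being 0.7 kcal/mol, the span's greatest distance from the median; the margin is as wide as the shift scatters in the class and says nothing of a model's accuracy; at 0.7 kcal/mol the margin is over half of the median's 1.2 kcal/mol: the rule says which way the barrier shifts rather than how far.

With this step's own numbers the rule reads 5.2 kcal/mol plus 1.2 kcal/mol, or 6.4 kcal/mol, while the conductor-like model of toluene gives 6.0 kcal/mol, so that 0.4 kcal/mol lies between the two, inside the margin; the barrier in the gas phase, left as it is, lies 0.8 kcal/mol from the value computed in the conductor-like model of toluene.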